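Let us begin with what stays the same in both reactions. Each starts from a four-membered ring of one oxygen and three carbons, with two methyl groups on one ring carbon and a double bond between the other two. We draw the 3,5-difluorophenyl member on the board: `C[C:3]1(C)[O:9][CH:4]=[C:7]1c1cc(F)cc(F)c1>>C[C:3](C)=[C:7](c1cc(F)cc(F)c1)[CH:4]=[O:9]`. O9-C3 breaks. O9-C4 rises to a double bond, C7-C3 rises to a double bond, and C4-C7 drops to a single bond. The ring opens to a chain with a carbonyl group at C4.

Now the one change. The group on C7 is 3,5-difluorophenyl in that member and propanoyl in the other, `CCC(=O)[C:7]1=[CH:4][O:9][C:3]1(C)C`. C7 is bonded directly to C3, the carbon that gives up O9. We have three things to ask. How high is the barrier with each group? Where along the path does each transition state stand? What charge sits at the two ends of the breaking bond?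

Energies first, and our convention for them: the setting, unless another is named: electronic energy, ωB97M-V/def2-TZVP//B3LYP-D3(BJ)/def2-SVP, the gas phase; a barrier is measured from the reactant at its lowest located minimum. With the two groups in place, from the propanoyl member to the 3,5-difluorophenyl member the barrier in electronic energy above the reactant at its lowest located minimum at ωB97M-V/def2-TZVP//B3LYP-D3(BJ)/def2-SVP in the gas phase goes up by 4.3 kcal/mol, from 23.5 kcal/mol to 27.8 kcal/mol.

Next we go to the transition states, and to the language for them: charges are IAO charges and bond orders are Wiberg bond orders in the IAO basis, at B3LYP-D3(BJ)/def2-SVP. Where does each one stand between reactant and product? The transition state of the propanoyl member is late, and the transition state of the 3,5-difluorophenyl member is central.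

We take the breaking bond from the end next to the group. C3 is the atom beside C7. What charge does it carry at the saddle point? The charge on C3 at the transition state of the propanoyl member, 0.31 e, is more positive than that at the transition state of the 3,5-difluorophenyl member, 0.27 e. Across the breaking bond sits O9, the atom that ends up in the carbonyl group. What charge does O9 carry in each? The charge on O9 at the transition state of the propanoyl member, -0.45 e, and that at the transition state of the 3,5-difluorophenyl member, -0.45 e, are about the same.

Then the far end of the path, the two open-chain products. How does each step end? The reaction energy in electronic energy between the reactant and the product, each at its lowest located minimum at ωB97M-V/def2-TZVP//B3LYP-D3(BJ)/def2-SVP in the gas phase for the 3,5-difluorophenyl member, -16.0 kcal/mol, is lower than that for the propanoyl member, -12.9 kcal/mol. We can also look at the two barriers with the method that produced the geometries: the barrier in electronic energy above the reactant at its lowest located minimum at B3LYP-D3(BJ)/def2-SVP in the gas phase for the propanoyl member, 19.7 kcal/mol, is lower than that for the 3,5-difluorophenyl member, 24.2 kcal/mol.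

Does the charge on C3 go along with the barrier here?

In this pair the lower barrier in electronic energy above the reactant at its lowest located minimum at ωB97M-V/def2-TZVP//B3LYP-D3(BJ)/def2-SVP in the gas phase goes with the more positive charge on C3 at the transition state.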